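On seeing `C12C[C@](N=C1C=C(O)C(C=2)=O)(C)[C@@]([O-:8])(OC)[NH2+:10]CCC.c1cc[c:5](=[O:7])[nH:2]c1>>[OH:8][C@]([NH:10]CCC)([C@@]1(N=C2C(=CC(=O)C(O)=C2)C1)C)OC.c1ccc[c:5]([OH:7])[n:2]1` the forecaster thought of the pyridone as a shuttle. As drawn, O8-H2 and H10-O7 form, while N10-H10 and N2-H2 break. The substrate carries a positive charge on N10 and a negative one on O8, and neither product carries a formal charge.

The drawing shows a proton relay via 2-pyridone which converts a zwitterionic tetrahedral adduct into the neutral one.

What would such a relay cost? The forecaster reasoned that in the gas phase the separated charges would put the substrate very high in energy. It argued that O8 would be a strongly basic alkoxide and that N10 would carry an acidic proton. It expected the neutralising of this charge pair to give a large driving force. That driving force should be offset only slightly by the cost of the tautomer change in the pyridone. The forecaster reasoned that the remaining cost would lie in shortening the contacts between the partners. Zero-point and thermal corrections should lower the barrier further.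

Which proton should go, and how far? The forecaster reasoned that O8 would be the strongest base present and that H2 should move first. It pictured H2 in the transition structure as sitting largely on O8, only somewhat stretched beyond a normal hydroxyl length. It expected H10 to move then to O7, which the forecaster thought would be negatively charged. The forecaster reasoned that an increasingly basic O7 would pull on that proton. N10-H10 should be moderately stretched at the saddle point.

What is the barrier? The origin of the structures and energies is a neural network potential named OrbMol v2. For all the energies here, energies are gas-phase free energy (298 K, 1 atm, low modes after Grimme), measured from the minimum at the start of the path; at the reactant end the molecules form one complex. The balance of the step comes to a reaction energy of -2.0 kcal/mol, from the first minimum to the last, the products staying together as one complex. At this level, and between these two complexes, the net driving force is smaller than the forecaster expected. The climb comes out as a 1.6 kcal/mol barrier. The blind forecast of 3.0 kcal/mol for the barrier ended up 1.4 kcal/mol too high. The start is one located arrangement of the partners, in one conformer, which need not be the lowest.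

Where does H2 stand at the saddle point? In the reactant the calculation returns an N2-H2 separation of 1.05 Å at the path's start, and the saddle point has an N2-H2 distance of 1.38 Å in the transition state. The product has an O8-H2 separation of 0.99 Å at the end of the path, and the saddle point has an O8-H2 distance of 1.12 Å in the transition state. The forecast of 1.10 Å for O8-H2 turned out 0.02 Å too short. For the bonding of this proton, the Wiberg bond orders are those of GFN2-xTB. The saddle point shows a bond order of 0.55 for O8-H2 in the transition state beside a bond order of 0.32 for N2-H2.

And where does H10 stand? The product has H10-O7 measuring 1.00 Å at the path's product end, and the saddle point has H10-O7 of length 1.41 Å at the saddle point. The computed saddle point shows a bond order of 0.25 for H10-O7 and a bond order of 0.63 for N10-H10. In the pyridone ring it shows a bond order of 1.37 for O7-C5. On the nitrogen side, the reactant has N10-H10 measuring 1.04 Å at the path's reactant end. N2-H2 at the saddle, 1.38 Å, is longer than N10-H10, 1.14 Å. The blind guess of 1.20 Å for N10-H10 in the transition structure proved 0.06 Å too long. The potential approximates ωB97M-V in def2-TZVPD. The energy of the saddle point was lowered by three tenths of a kcal/mol, to match DFT on similar steps.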